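`O=[C:9]1[CH2:7]/[C:2](=C\c2ncco2)[O:3]1>>O=[C:9]=[O:3].C(c1ncco1)=[C:2]=[CH2:7]`

`O=[C:9]1[CH2:7]/[C:2](=C\Cc2ccccc2)[O:3]1>>O=[C:9]=[O:3].C(Cc1ccccc1)=[C:2]=[CH2:7]`

Read from left to right, both reactions drawn here are of one class: each is a loss of carbon dioxide from a 4-alkylidene beta-lactone to an allene.

The oxazol-2-yl member and the benzyl member share one core, a four-membered lactone ring of three carbons and one oxygen. Going round the ring, C9 is the carbonyl carbon, bonded to the ring oxygen O3 and to the methylene carbon C7; C7 is bonded to C2, and C2 is bonded to O3. C2 also carries a double bond outside the ring, to a methine carbon that has no label. C7-C9 breaks and O3-C2 breaks, and that opens the ring into two fragments. C9-O3 rises to a double bond, and with the carbonyl oxygen on C9 this gives carbon dioxide. C7-C2 rises to a double bond, and the second product is an allene: three carbons joined by two double bonds, with C7 as the methylene end, C2 in the middle and the methine carbon at the other end. The one group that is changed sits on that methine carbon. The oxazol-2-yl member has an oxazole ring there, joined through its carbon between nitrogen and oxygen; the benzyl member has a methylene carrying a phenyl ring. The methine carbon keeps its place next to C2 and neither forms nor breaks a bond as drawn, so the attaching atom of the group stands two bonds from C2.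

The zero of both barriers is the reactant at its lowest located minimum; a gap is called only where it is larger than 1.0 kcal/mol; the numbers compared are electronic energies in the gas phase; the geometries come from B3LYP-D3(BJ)/def2-SVP for both levels.

At B3LYP-D3(BJ)/def2-SVP the barrier is 53.3 kcal/mol for the oxazol-2-yl member and 47.5 kcal/mol for the benzyl member; the gap is 5.8 kcal/mol, and the lower barrier is the benzyl member's.

At B3LYP-D3(BJ)/def2-TZVP, the oxazol-2-yl member has a barrier of 49.3 kcal/mol and the benzyl member one of 43.4 kcal/mol, a gap of 5.9 kcal/mol with the benzyl member as the lower.

With the change of level the oxazol-2-yl member's barrier moves by -4.0 kcal/mol and the benzyl member's by -4.1 kcal/mol; the gap, the benzyl member's barrier less the oxazol-2-yl member's, goes from -5.8 kcal/mol to -5.9 kcal/mol: a move of 0.1 kcal/mol.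

With 48 pairs of 48 reactions of this class counted, a gap moves by 0.3 kcal/mol in the median where a barrier moves by 3.6 kcal/mol (sizes alone), and by 1.0 kcal/mol or less in eight pairs of ten; counted over the 35 pairs whose gap is called at B3LYP-D3(BJ)/def2-SVP: the same order at B3LYP-D3(BJ)/def2-TZVP in 32, the other order in none, too close to call in 3; this pair is among those counted.

Should a further pair of this class come up, the gap at B3LYP-D3(BJ)/def2-TZVP is usually found within 1.0 kcal/mol of the gap at B3LYP-D3(BJ)/def2-SVP; a single barrier is another matter: its median move, 3.6 kcal/mol, is at least twice the gap's, 0.3 kcal/mol; the 1.0 kcal/mol comes from the spread of the gaps' moves and says nothing of the error of either level.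

The gap of this pair moves by 0.1 kcal/mol, which lies within the 1.0 kcal/mol that covers eight cases of ten; the order of the two holds, with the benzyl member the lower at B3LYP-D3(BJ)/def2-SVP as at B3LYP-D3(BJ)/def2-TZVP.

How often such an estimate holds was counted on some computed cases of the class; for further cases it may hold less often.

B3LYP-D3(BJ)/def2-TZVP puts the barriers too low: on the same geometries ωB97M-V/def2-TZVP gives 56.7 kcal/mol for the oxazol-2-yl member and 50.8 kcal/mol for the benzyl member.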